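On seeing `[H]/N=[C:3]([O:1]C)/[C:7](O)=[CH:9]\C` and `C[O:1][CH:9](C)[C:7](O)=[C:3]=N`, the forecaster thought of a shift of the methoxy group along a chain of three carbon atoms. The drawn structures show what has to happen. The oxygen O1 stands on C3, the carbon that also bears the imine nitrogen. In the product it stands on C9, the carbon that bears the methyl group. C9-O1 forms and C3-O1 breaks, while C7 keeps its hydroxyl group throughout. The labelled reaction is `[H]/N=[C:3]([O:1]C)/[C:7](O)=[CH:9]\C>>C[O:1][CH:9](C)[C:7](O)=[C:3]=N`. The reacting atoms O1, C3, C7 and C9 make up a ring of four atoms at the transition state.

The forecaster pictured O1 sliding across the carbon chain through a bridged arrangement, bound in part to both ends. It reasoned that the orbital on the migrating oxygen could not overlap well with both termini at once, so that the transition state would carry separated charge. The forecaster thought that the nitrogen at C3 and the hydroxyl group at C7 would steady the cationic carbon framework, and that this help would keep the barrier within bounds; it was probably mistaken about the hydroxyl group, which stands on the middle carbon of the allyl-type unit, where the positive charge does not spread. The forecaster argued that the conjugation of the starting material would be given up on the way to a cumulated product. On both counts it expected a high barrier. The forecaster assumed that the step would cost energy, so that the transition state should lie close to the product. The breaking bond was expected to be strongly stretched, and the forming bond was expected to be slightly longer than the breaking one.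

The geometry of the optimised saddle point comes before the energies. The calculation locates C9-O1, the forming bond, with C9-O1 measuring 1.87 Å at the transition state. For this distance, the forecast of 2.06 Å for C9-O1 was 0.19 Å too long. The bond that is given up appears in the same structure with C3-O1 measuring 1.75 Å. The forecast of 1.98 Å for C3-O1 was 0.23 Å too long. The mode that carries the system across the saddle point has a single imaginary frequency of 672i cm-1.

The energy needs a convention: the level is B3LYP-D3(BJ)/def2-SVP in the gas phase and the energies are given in electronic energy, unless something else is named; a barrier is counted from the minimum at the reactant end of the path. From that minimum the computed climb amounts to a barrier of 82.2 kcal/mol in electronic energy above the minimum at the reactant end of the path at B3LYP-D3(BJ)/def2-SVP in the gas phase. On this quantity, the blind forecast of 52.0 kcal/mol for the barrier in electronic energy above the minimum at the reactant end of the path at B3LYP-D3(BJ)/def2-SVP in the gas phase was 30.2 kcal/mol too low.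

What remains is the place of the saddle point along the path, which is read from bond orders; the charges are IAO charges and the bond orders are of Wiberg's kind, in the IAO basis. By that count, C9-O1 stands at 51% of its change in bond order at the transition state, and C3-O1 stands at 53% of its change in bond order. Regarding the position, the blind forecast that the transition state would be late does not hold: the saddle point is central.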